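`COC(=O)[C:1]1=[C:3](c2ccoc2)[C@H:6]2O[C@@H:5]1[CH:7]=[CH:8]2`

Start with C6-C8 and C5-C7, the two bonds that have to break in this reaction: `COC(=O)[C:1]1=[C:3](c2ccoc2)[C@H:6]2O[C@@H:5]1[CH:7]=[CH:8]2>>COC(=O)[c:1]1[c:3](-c2ccoc2)[cH:6]o[cH:5]1.[CH:8]#[CH:7]`. The step drawn here, read from left to right, is a retro-Diels-Alder loss of an alkyne from a 7-oxanorbornadiene to a furan.

What do you have in the reactant? A six-membered carbon ring runs C1, C3, C6, C8, C7, C5, and one oxygen bridges C5 and C6. Two bonds of that ring are drawn double, C3-C1 and C7-C8. What sits at the reacting atoms? C1 carries the methyl ester group. C3 carries a furan ring, attached through the carbon next but one to that ring's oxygen. C5 and C6 each bear one hydrogen as well as the bridging oxygen. C7 and C8 each bear one hydrogen and no other group.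

Which bonds are lost? C6-C8 breaks and C5-C7 breaks, and the list of lost bonds ends there. Does a bond form between atoms that were apart in the reactant? No: every other change is a change of order between atoms already joined. C7-C8 rises to a triple bond, and that pair of carbons leaves as acetylene, `C#C`. C3-C1 drops to a single bond. C6-C3 rises to a double bond, and C1-C5 rises to a double bond.

What is new in the other product, `COC(=O)[c:1]1[cH:5]o[cH:6][c:3]1-c1ccoc1`? A five-membered furan ring, built from the oxygen that bridged C5 and C6 and the four carbons C5, C1, C3 and C6. C5 and C6 now each carry their hydrogen as ring carbons beside that oxygen. The molecule is two furan rings joined by one single bond, with the methyl ester group on C1, next to that link.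

Counted from the reactant at its lowest located minimum: electronic energies, gas phase, geometries from B3LYP-D3(BJ)/def2-SVP throughout. +4.1 kcal/mol: by so much this step's barrier moves from B3LYP-D3(BJ)/def2-SVP, 39.4 kcal/mol, to ωB97M-V/def2-TZVP, 43.5 kcal/mol. For that change the class's median is +5.4 kcal/mol over 153 steps computed alike; eight of ten lie between +3.9 kcal/mol and +7.1 kcal/mol; this step lies inside that span. In eight of ten or more of these steps the class's median, added to the barrier at B3LYP-D3(BJ)/def2-SVP, gave the barrier at ωB97M-V/def2-TZVP to within 1.7 kcal/mol: on a next step of the class computed alike allow for that much. This step's own sum, 44.8 kcal/mol, misses its barrier at ωB97M-V/def2-TZVP by 1.3 kcal/mol: within the allowance.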